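The reactant `C[C:8]([CH:5]=O)=[CH2:4]` carries three groups on the central carbon C8: a methyl group, the aldehyde carbon C5 with its oxygen, and the terminal methylene carbon C4, to which C8 is doubly bonded. H4 is one of the two hydrogens on C4. The products are `C[C:8]#[CH:4]` and `O=[CH2:5]`. Setting the two sides next to each other gives the list of changes. C8-C5 breaks, which detaches the aldehyde carbon from the carbon skeleton. C4-H4 breaks, and C5-H4 forms, so that the hydrogen stands on the aldehyde carbon in the product and completes the second molecule. C8-C4, drawn double in the reactant, is drawn triple in the product. The methyl group and the carbonyl oxygen are bonded to reacting atoms but change no bond of their own. The four reacting atoms C8, C4, H4 and C5 form a ring of four atoms at the transition state, with H4 held between C4 and C5. Three questions are open. How long are the three forming and breaking bonds at the saddle point? How far has each of them changed there? How much energy does the arrangement cost?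

The saddle point and the energies are the RGD1 data set's: electronic energies at B3LYP-D3/TZVP in the gas phase, each side as the set optimised it, each molecule on its own. The set assigned the saddle point to this reaction with a trained classifier and reports no path followed from it at a DFT level. Bond orders (Wiberg, IAO basis) and IAO charges are ours, at B3LYP-D3(BJ)/def2-SVP on the set's geometries.

The optimised saddle point has 1.25 Å for C5-H4 and 1.64 Å for C4-H4 and 1.71 Å for C8-C5 at the transition state. The bond orders describe how the hydrogen is shared between its two carbons: the calculation finds a bond order of 0.61 for C5-H4 and a bond order of 0.23 for C4-H4. For the carbon-carbon bond to the aldehyde group the computed value is a bond order of 0.62 for C8-C5. Each bond order can be set against its values in the reactant and in the product. On the two bonds to hydrogen: C5-H4 has made 66% of its change in bond order at the transition state, and C4-H4 has made 76% of its change in bond order. On the skeleton bond: C8-C5 has made 40% of its change in bond order. Of the two breaking bonds, C4-H4 is further along than C8-C5 at the transition state. The multiple bond between the remaining carbons shows a bond order of 2.11 for C8-C4 at the transition state. Which side does the saddle point look like? Over the whole set, the three forming and breaking bonds have made 61% of their change in bond order on average, and this is a late transition state.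

The energies come next. The four-atom ring costs a barrier above the reactant that comes to 95.6 kcal/mol. For the comparison of the two sides, the computed result is a reaction energy that comes to 46.6 kcal/mol. The back reaction, in which the two small molecules join, faces a 49.0 kcal/mol reverse barrier above the separate products.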